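`C=[C:6](C[C:4](O)=[C:8]=[O:2])[OH:1]`

Look at the groups first. C6 carries a hydroxyl, O1, and a methylene end on a double bond. C4 carries its own hydroxyl and is double-bonded to C8, and C8 is double-bonded to O2. C4 and C6 are joined through one carbon. The reaction as drawn is `C=[C:6](C[C:4](O)=[C:8]=[O:2])[OH:1]>>C=[C:6]1C[C:4]1(O)[C:8](=[O:2])[OH:1]`. The drawn product has a three-membered ring that carries the methylene end. To get there, C4-C6 forms, O1-C8 forms and C6-O1 breaks. C8 ends up holding both O1 and O2.

From the structures one would expect O1 to reach for C8 at the outset. The forecaster reasoned that C8 should be strongly electrophilic and that O1 should be a good nucleophile toward it. It reasoned that C4 should then turn nucleophilic and attack C6 as O1 pulls away. The forecaster expected O1-C8 to change before C4-C6. The forecaster pictured a path in two stages through one saddle, oxygen transfer and then ring closure. The forecaster judged that the transition state would be central, with the oxygen transfer largely done and the ring still unformed. The forecaster judged the barrier from the cost of moving a hydroxyl between two carbons with no acid or base to help.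

Now the calculation. For the numbers that come next, barriers are counted from the minimum at the reactant end of the path; unless something else is named they are given in electronic energy, in the gas phase, at B3LYP-D3(BJ)/def2-SVP. The charges are IAO charges and the bond orders are of Wiberg's kind, in the IAO basis.

Start with O1 and C8, with C4-C6 and C6-O1 beside them. 1% into the stretch of the path in which the bonds change, the electronic energy at B3LYP-D3(BJ)/def2-SVP in the gas phase stands at 8.6 kcal/mol above the minimum at the reactant end of the path; C4-C6 is 2.35 Å long (bond order 0.01), O1-C8 is 2.15 Å long (0.13), C6-O1 is 1.38 Å long (1.02).

Where does the transition state lie? The transition state lies at 47% of the stretch of the path in which the bonds change.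

The calculation puts the saddle point at a 55.4 kcal/mol barrier in electronic energy above the minimum at the reactant end of the path at ωB97M-V/def2-TZVP//B3LYP-D3(BJ)/def2-SVP in the gas phase. Beside it stands a 50.9 kcal/mol barrier in electronic energy above the minimum at the reactant end of the path at B3LYP-D3(BJ)/def2-SVP in the gas phase. The blind forecast of 40.0 kcal/mol for the barrier in electronic energy above the minimum at the reactant end of the path at B3LYP-D3(BJ)/def2-SVP in the gas phase was 10.9 kcal/mol too low.

How far have the bonds moved at that saddle point? The blind forecast that the transition state would be central holds: the three forming and breaking bonds have made 54% of their change in bond order at the transition state, on average: by that measure (under 40% early, over 60% late) it is central; where it lies on the way, in per cent of the stretch, is another measure.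

Do the bonds change together or one after the other? The blind forecast that the path would run in two stages does not hold: along the path the bonds change in one stage.

Bond by bond, O1-C8 is half changed at 33% of the stretch of the path in which the bonds change; C6-O1 is half changed at 41% of that stretch; C4-C6 is half changed at 64% of that stretch. The blind forecast that O1-C8 would change before C4-C6 along the path has the numbers leaning for it: they put O1-C8 ahead, though not by enough on every measure for a firm call.

Back to C4-C6, the bond that closes the ring. 99% into the stretch of the path in which the bonds change, the electronic energy at B3LYP-D3(BJ)/def2-SVP in the gas phase stands at 4.1 kcal/mol above the minimum at the reactant end of the path; C4-C6 is 1.68 Å long (bond order 0.80), O1-C8 is 1.34 Å long (1.09), C6-O1 is 2.58 Å long (0.01). At 99% of that stretch the path is not yet at its end: the energy there lies 18.2 kcal/mol above the minimum at the product end of the path. The step has a reaction energy in electronic energy between the minima at the two ends of the path at B3LYP-D3(BJ)/def2-SVP in the gas phase that comes to -14.1 kcal/mol.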